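Two new bonds have to be made in `[CH:3]#[N+:2][CH2-:8].CN(C)/[CH:1]=[CH:9]/C#N>>CN(C)[C@H:1]1[CH:3]=[N:2][CH2:8][C@@H:9]1C#N`: C3-C1 forms and C8-C9 forms, while C1-C9 drops to a single bond. The step drawn here, read from left to right, is a 1,3-dipolar cycloaddition of a nitrile ylide to an alkene. The nitrile ylide, `[CH:3]#[N+:2][CH2-:8]`, is a chain of three heavy atoms: C3 carries one hydrogen and a triple bond to N2, N2 bears the formal positive charge, and C8 is a methylene end with the formal negative charge. The alkene, `CN(C)/[CH:1]=[CH:9]/C#N`, has a dimethylamino group on C1 and a cyano group on C9, and these two groups stand trans across the double bond as drawn. The product, `CN(C)[C@H:1]1[CH:3]=[N:2][CH2:8][C@@H:9]1C#N`, has a five-membered ring of C1, C3, N2, C8 and C9 and carries no formal charges. The carbon-nitrogen triple bond of the ylide appears in this ring as a double bond between C3 and N2, and C8 is now a ring methylene. C1 and C9 are the two stereocentres of the product, each with one hydrogen. The zero of every barrier is the separated molecules; no structure was relaxed in a solvent model: each such model acts on the gas-phase geometries as they are; barriers are told in electronic energy, at B3LYP-D3(BJ)/def2-SVP. For this step a barrier of 6.1 kcal/mol in the gas phase stands beside one of 8.1 kcal/mol in a conductor-like polarizable continuum model of toluene: the change of medium shifts the barrier by +2.0 kcal/mol. With 166 steps of this class counted, this change of medium moves the barrier by +1.0 kcal/mol in the median; +0.5 kcal/mol to +1.5 kcal/mol covers eight of ten steps; this step, itself counted, lies above that span. Should a further step of the class come up, the estimate of the barrier in the conductor-like model of toluene is the value in the gas phase plus 1.0 kcal/mol, in most cases within 0.5 kcal/mol (so far does the span reach from its median); the margin speaks of the shift alone and leaves open whether the continuum model is right. Carried out on this step, the rule gives 6.1 kcal/mol plus 1.0 kcal/mol, that is 7.1 kcal/mol; computed in the conductor-like model of toluene, the barrier is 8.1 kcal/mol; the two lie 1.0 kcal/mol apart, outside the margin; had nothing been added, 2.0 kcal/mol would lie between the two.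

How often such an estimate holds was counted on some computed cases of the class; for further cases it may hold less often.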